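In `COC(OC)[C:10]1=[CH:5][C@@H:4]2[CH:9]=[CH:3][C@H:7]1[CH2:8][CH2:2]2>>COC(OC)[c:10]1[cH:5][cH:4][cH:9][cH:3][cH:7]1.[CH2:8]=[CH2:2]`, the bonds that have to break are C4-C2 and C7-C8. The step drawn here, read from left to right, is a retro-Diels-Alder loss of an alkene from a bicyclooctadiene to an arene. The reactant has eight ring carbons, arranged as three two-carbon bridges between C4 and C7: C5 and C10, C9 and C3, and C2 and C8. C5-C10 and C3-C9 are drawn as double bonds, and C8-C2 as a single bond between two methylene carbons. C4 and C7 each bear one hydrogen, as do C5, C9 and C3. C10 carries a dimethoxymethyl group, whose central carbon bears two methoxy groups and one hydrogen. On the product side, C8-C2 rises to a double bond, and these two carbons leave as ethene. C10, C5, C4, C9, C3 and C7 make up the benzene ring of (dimethoxymethyl)benzene, in which C4-C5, C4-C9, C10-C7 and C7-C3 gain double-bond character and C5-C10 and C3-C9 become ring bonds of the arene. A solvent model enters by single points alone, on the geometries optimised in the gas phase; the barriers told here are electronic energies, all at B3LYP-D3(BJ)/def2-SVP; a barrier is counted from the reactant at its lowest located minimum. For this step the calculation gives a barrier of 29.4 kcal/mol in the gas phase and of 29.3 kcal/mol in a conductor-like polarizable continuum model of acetonitrile: the change of medium shifts the barrier by -0.1 kcal/mol. Across the 158 steps counted in this class, the shift of the barrier has -0.7 kcal/mol as its median and -1.2 kcal/mol to -0.1 kcal/mol as the span of eight in ten; this step is one of the counted; it lies at the upper edge of that span. When a further step of the class is taken up, take 0.7 kcal/mol off its barrier in the gas phase to estimate the one in the conductor-like model of acetonitrile, the margin being 0.6 kcal/mol, the span's greatest distance from the median; the margin is as wide as the shift scatters in the class and says nothing of a model's accuracy; more than half of the median shift is margin here (0.6 kcal/mol of 0.7 kcal/mol): the direction carries to a further step, the size much less so. This step's barrier by the rule is 29.4 kcal/mol less 0.7 kcal/mol, which is 28.7 kcal/mol; the barrier computed in the conductor-like model of acetonitrile is 29.3 kcal/mol, so that 0.6 kcal/mol lies between the two, inside the margin; the barrier in the gas phase, left as it is, lies 0.1 kcal/mol from the value computed in the conductor-like model of acetonitrile: nearer than the rule's estimate.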